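`N#Cc1cccc([C@@:10]23[CH:7]=[CH:8][C@@H:4]([CH:11]=[CH:9]2)[CH2:6][CH2:1]3)c1>>N#Cc1cccc(-[c:10]2[cH:7][cH:8][cH:4][cH:11][cH:9]2)c1.[CH2:6]=[CH2:1]`

`c1coc([C@@:10]23[CH:7]=[CH:8][C@@H:4]([CH:11]=[CH:9]2)[CH2:6][CH2:1]3)c1>>c1coc(-[c:10]2[cH:7][cH:8][cH:4][cH:11][cH:9]2)c1.[CH2:6]=[CH2:1]`

Each of the two reactions drawn here, read from left to right, is a retro-Diels-Alder loss of an alkene from a bicyclooctadiene to an arene.

One group changes between the two structures: the substituent on C10, which is a 3-cyanophenyl group in the 3-cyanophenyl member and a 2-furyl group in the 2-furyl member. The 3-cyanophenyl group is a benzene ring joined to C10 through one ring carbon, with the cyano group in the meta position to that join. The 2-furyl group is a furan ring joined to C10 through the carbon next to its ring oxygen.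

The rest of the reactant is identical in both members: a bicyclic hydrocarbon with two bridgeheads, C10 and C4, tied to each other by three two-carbon bridges. C7-C8 and C11-C9 are drawn as double bonds, C6-C1 is the saturated bridge, and C4 carries a hydrogen.

In both reactions two bonds break, C10-C1 and C4-C6, and the drawing shows no new bond between atoms that were apart. C6-C1 rises to a double bond, and those two carbons leave as ethylene. C10-C7, C10-C9, C8-C4 and C4-C11 gain double-bond character, while C7-C8 and C11-C9 end up as bonds of a new benzene ring made of C10, C7, C8, C4, C11 and C9.

The changed group therefore sits directly on a reacting atom, C10, at one end of the breaking bond C10-C1. The other product is that new ring, still carrying the group on C10: a 3-cyanophenyl group in one member, a 2-furyl group in the other.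

Every barrier below is computed at B3LYP-D3(BJ)/def2-SVP in the gas phase; gaps of 1.0 kcal/mol or less are left uncalled; the two barriers have the same kind of zero: the reactant at its lowest located minimum; the geometries come from B3LYP-D3(BJ)/def2-SVP for both kinds of energy, the harmonic frequencies from the same level; a free energy here means 298.15 K and an ideal gas at 1 atm for every molecule. In electronic energy the calculation gives 26.7 kcal/mol for the 3-cyanophenyl member and 24.7 kcal/mol for the 2-furyl member; the gap is 2.0 kcal/mol, and the lower barrier is the 2-furyl member's. In free energy the barrier is 23.8 kcal/mol for the 3-cyanophenyl member and 22.0 kcal/mol for the 2-furyl member; the 2-furyl member's is the lower by 1.8 kcal/mol. Between electronic energy and free energy the two barriers move by -2.9 kcal/mol (the 3-cyanophenyl member) and -2.7 kcal/mol (the 2-furyl member); taken as the 2-furyl member's barrier less the 3-cyanophenyl member's, the gap is -2.0 kcal/mol in electronic energy and -1.8 kcal/mol in free energy, a move of 0.2 kcal/mol. Among 130 counted pairs that 110 reactions of the class form, 2.9 kcal/mol is the median size of a barrier's move and 0.2 kcal/mol that of a gap's; eight of ten gaps move by 0.6 kcal/mol or less; of the 61 pairs with a called gap in electronic energy the order is the same in free energy for 60, the other way round for none and too close to call for 1; this pair is one of those counted. When a further pair of the class is taken up, the gap in free energy is usually found within 0.6 kcal/mol of the gap in electronic energy; the barriers themselves move at least twice as far: 2.9 kcal/mol in the median against 0.2 kcal/mol; none of these numbers says how accurate the harmonic treatment is. The gap of this pair moves by 0.2 kcal/mol, which lies within the 0.6 kcal/mol that covers eight cases of ten; and the order stands: the lower barrier is the 2-furyl member's in electronic energy and in free energy.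

How often such an estimate holds was counted on some computed cases of the class; for further cases it may hold less often.

Outside that comparison, on the same geometries, the more reliable ωB97M-V/def2-TZVP gives electronic barriers of 34.1 kcal/mol for the 3-cyanophenyl member and 32.6 kcal/mol for the 2-furyl member.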